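`Fc1ccc(C[C:6]#[CH:1])cc1.C[S:7][OH:4]`

The bonds to be made are C6-H4 and C1-S7, and the bond to be broken is O4-H4, in the reaction as drawn: `Fc1ccc(C[C:6]#[CH:1])cc1.C[S:7][OH:4]>>C[S@:7](/[CH:1]=[CH:6]/Cc1ccc(F)cc1)=[O:4]`. As drawn, from left to right, this step is a syn addition of a sulfenic acid to an alkyne over five centres, giving the vinyl sulfoxide.

What are the two molecules? The alkyne is a terminal one: C1 carries one hydrogen, and C6 carries a methylene group that joins it to a benzene ring with fluorine para to that methylene. The sulfenic acid has a methyl group on S7, and S7 is singly bonded to O4, which carries H4.

Where do the atoms of the acid end up? H4 passes from O4 to C6. The new bond C1-S7 joins the sulfur to the alkyne carbon that bears the hydrogen.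

What becomes of the alkyne carbons and the sulfur? C6-C1, drawn triple in the alkyne, drops to a double bond. C1 now bears S7 and its hydrogen, and C6 bears the former H4 and the methylene group. The sulfur-oxygen bond is drawn double in the product, and S7 is drawn as a stereocentre.

How is the new alkene drawn? H4 and S7 stand cis across C6-C1, with the methylene group trans to S7.

A barrier is counted from the separated molecules; the geometries are those optimised in the gas phase, and a solvent model enters by single-point energies on them; all barriers rest on electronic energies from B3LYP-D3(BJ)/def2-SVP. This step's barrier stands at 8.8 kcal/mol in the gas phase and at 12.4 kcal/mol in a conductor-like polarizable continuum model of acetonitrile, a shift of +3.6 kcal/mol with the change of medium. In the class as counted, 338 steps, the shift of the barrier has +3.0 kcal/mol as its median and +2.3 kcal/mol to +3.7 kcal/mol as the span of eight in ten; this step, itself counted, lies within that span. Should a further step of the class come up, add 3.0 kcal/mol to its barrier in the gas phase to estimate the one in the conductor-like model of acetonitrile; the margin on that is 0.7 kcal/mol, the farthest that the span runs from its median; no error of a continuum model is in that margin, only the spread of the shift. For the step at hand, 8.8 kcal/mol plus 3.0 kcal/mol gives 11.8 kcal/mol; in the conductor-like model of acetonitrile the calculation finds 12.4 kcal/mol, and that leaves 0.6 kcal/mol, inside the margin; without the 3.0 kcal/mol of the rule the gap is 3.6 kcal/mol.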